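`Clc1ccccc1[N:7]=[N+:2]=[N-:9].O=[N+]([O-])[C:6]1=[CH:5]CCC1`

Question: what does exchanging the 4-fluorophenyl group on N7 of an aryl azide for a 2-chlorophenyl group do to its cycloaddition with a nitrocyclopentene, at the barrier and at the transition state?

Both reactions start from the same alkene, `O=[N+]([O-])C1=CCCC1`, and an azide with the same three nitrogens, N7, N2 and N9, as the drawings show: `Clc1ccccc1[N:7]=[N+:2]=[N-:9].O=[N+]([O-])[C:6]1=[CH:5]CCC1>>O=[N+]([O-])[C@:6]12CCC[C@H:5]1[N:9]=[N:2][N:7]2c1ccccc1Cl` for the 2-chlorophenyl member and `Fc1ccc([N:7]=[N+:2]=[N-:9])cc1.O=[N+]([O-])[C:6]1=[CH:5]CCC1>>O=[N+]([O-])[C@:6]12CCC[C@H:5]1[N:9]=[N:2][N:7]2c1ccc(F)cc1` for the 4-fluorophenyl member. In both, two bonds form: N7-C6 at the carbon bearing the nitro group, and N9-C5 at its ring neighbour. C6-C5 and N7-N2 each drop to a single bond, and a new ring of five atoms closes onto the cyclopentane ring.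

The one change sits on N7, an atom that gains a bond. In the 2-chlorophenyl group, chlorine stands on the ring carbon next to the one attached to N7; in the 4-fluorophenyl group, fluorine stands on the ring carbon opposite it.

Two questions are open. How high is the barrier of each member? And what does each transition state look like at N7-C6, the new bond on the changed atom, and at N9-C5, at the other end of the azide?

For the energies, the setting, unless another is named: electronic energy, ωB97M-V/def2-TZVP//B3LYP-D3(BJ)/def2-SVP, the gas phase, with a barrier measured from the separated molecules. In the calculation, from the 4-fluorophenyl member to the 2-chlorophenyl member the barrier in electronic energy above the separated molecules at ωB97M-V/def2-TZVP//B3LYP-D3(BJ)/def2-SVP in the gas phase goes down by 2.0 kcal/mol, from 14.9 kcal/mol to 12.9 kcal/mol.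

Now the two transition states. The bond orders are of Wiberg's kind, in the IAO basis, at B3LYP-D3(BJ)/def2-SVP. In the optimised structures, the transition state is early in both members. Take N7-C6 on the changed atom, then N9-C5, then how evenly the two bonds change. Here the two members are about the same in the mean share of their change in bond order that the two forming bonds have made, the share of its change in bond order that N7-C6 has made, the share of its change in bond order that N9-C5 has made and the synchronicity, all at the transition state.

The step ends in the fused product, `O=[N+]([O-])[C@]12CCC[C@H]1N=NN2c1ccccc1Cl` for the 2-chlorophenyl member and `O=[N+]([O-])[C@]12CCC[C@H]1N=NN2c1ccc(F)cc1` for the 4-fluorophenyl member. The 2-chlorophenyl member comes to a reaction energy for the 2-chlorophenyl member of -35.0 kcal/mol in electronic energy between the separate, relaxed molecules of the two sides at ωB97M-V/def2-TZVP//B3LYP-D3(BJ)/def2-SVP in the gas phase. The 4-fluorophenyl member shows a reaction energy for the 4-fluorophenyl member of -34.0 kcal/mol in electronic energy between the separate, relaxed molecules of the two sides at ωB97M-V/def2-TZVP//B3LYP-D3(BJ)/def2-SVP in the gas phase.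

The two barriers also stand at the method of the geometry optimisation, where the barrier in electronic energy above the separated molecules at B3LYP-D3(BJ)/def2-SVP in the gas phase for the 4-fluorophenyl member, 8.3 kcal/mol, is higher than that for the 2-chlorophenyl member, 6.3 kcal/mol.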